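We start with what sits around the reacting atoms in `CCC[C@:3]1([Se@@:8](C)=[O:9])CCC[CH2:1]1>>CCC[C:3]1=[CH:1]CCC1.C[Se:8][OH:9]`. C3 carries a propyl group and the selenium Se8, and Se8 carries a methyl group and the oxygen O9. C1 is the ring neighbour of C3, a methylene carbon bearing H1. The ring as drawn has five carbons. Reading across the arrow, H1-O9 forms, H1-C1 breaks, C3-Se8 breaks, Se8-O9 drops to a single bond and C1-C3 rises to a double bond.

The step drawn here, read from left to right, is a selenoxide syn elimination.

From the structures one would expect bond making and bond breaking to be coupled, with no high-energy intermediate on the way. The forecaster reasoned that the carbon-selenium bond on a tertiary carbon would already be weak. It thought that the five-membered ring would allow the eclipsed arrangement of hydrogen and oxygen at a low torsional cost. It reasoned that the oxygen would be strongly basic; it also judged that a plain secondary carbon-hydrogen bond would make the proton transfer reasonable but not especially easy. The forecaster expected the trisubstituted alkene to be comparatively stable. The forecaster argued that trading the carbon-selenium bond and the selenium-oxygen double bond for a carbon-carbon double bond and a selenenic acid should run downhill.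

Now we turn to the calculation. Here the level is ωB97M-V/def2-TZVP//B3LYP-D3(BJ)/def2-SVP in the gas phase, energies are told in electronic energy and a barrier is measured from the reactant at its lowest located minimum, save where something else is named. How high is the climb? The calculation has a 23.3 kcal/mol barrier at ωB97M-V/def2-TZVP//B3LYP-D3(BJ)/def2-SVP in the gas phase, in electronic energy, above the reactant at its lowest located minimum. The blind forecast of 17.0 kcal/mol for the barrier in electronic energy above the reactant at its lowest located minimum at ωB97M-V/def2-TZVP//B3LYP-D3(BJ)/def2-SVP in the gas phase was 6.3 kcal/mol too low.

Let us walk through the kinds of energy. With zero-point energy in the count we have a 19.7 kcal/mol barrier at ωB97M-V/def2-TZVP//B3LYP-D3(BJ)/def2-SVP in the gas phase, in electronic energy with zero-point energy, above the reactant at its lowest located minimum. The next quantity is the heat taken up at constant pressure in passing from the reactant to the saddle point. As the enthalpy of activation we write down a 19.6 kcal/mol barrier at ωB97M-V/def2-TZVP//B3LYP-D3(BJ)/def2-SVP in the gas phase, in enthalpy, above the reactant at its lowest located minimum. Free energy brings us to a 19.5 kcal/mol barrier at ωB97M-V/def2-TZVP//B3LYP-D3(BJ)/def2-SVP in the gas phase, in free energy (harmonic, 1 atm), above the reactant at its lowest located minimum. The barrier, counted from the reactant at its lowest located minimum, falls by 3.8 kcal/mol when free energy (harmonic, 1 atm) takes the place of electronic energy at B3LYP-D3(BJ)/def2-SVP in the gas phase. With the low modes treated after Grimme we arrive at a 19.6 kcal/mol barrier at ωB97M-V/def2-TZVP//B3LYP-D3(BJ)/def2-SVP in the gas phase, in free energy (low modes after Grimme, 1 atm), above the reactant at its lowest located minimum. The standard state comes next, and there we have a 19.5 kcal/mol barrier at ωB97M-V/def2-TZVP//B3LYP-D3(BJ)/def2-SVP in the gas phase, in free energy (harmonic, 1 M), above the reactant at its lowest located minimum and a 19.6 kcal/mol barrier at ωB97M-V/def2-TZVP//B3LYP-D3(BJ)/def2-SVP in the gas phase, in free energy (low modes after Grimme, 1 M), above the reactant at its lowest located minimum.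

Where does the count begin? The minimum at the reactant end of the path is a starting point of its own, and from it we note a 23.3 kcal/mol barrier at ωB97M-V/def2-TZVP//B3LYP-D3(BJ)/def2-SVP in the gas phase, in electronic energy, above the minimum at the reactant end of the path.

Now, where does the step lead? The step ends at a reaction energy of -6.1 kcal/mol at ωB97M-V/def2-TZVP//B3LYP-D3(BJ)/def2-SVP in the gas phase, in electronic energy, between the minima at the two ends of the path. We also have a reaction energy of -8.5 kcal/mol at B3LYP-D3(BJ)/def2-SVP in the gas phase, in electronic energy, between the minima at the two ends of the path. We then have a reaction energy of 0.4 kcal/mol at ωB97M-V/def2-TZVP//B3LYP-D3(BJ)/def2-SVP in the gas phase, in electronic energy, between the separate, relaxed molecules of the two sides. The blind forecast of -10.0 kcal/mol for the reaction energy in electronic energy between the separate, relaxed molecules of the two sides at ωB97M-V/def2-TZVP//B3LYP-D3(BJ)/def2-SVP in the gas phase was 10.4 kcal/mol too low.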